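Two bonds have to be made in `O=C(C(F)(F)F)[C:9](CCC/[CH:3]=[CH:2]/[CH:7]=[CH2:5])=[CH2:6]>>O=C(C(F)(F)F)[C@:9]12CCC[C@H:3]1[CH:2]=[CH:7][CH2:5][CH2:6]2`, C5-C6 and C3-C9, and no link between two atoms has to be cut. As drawn, from left to right, this step is an intramolecular Diels-Alder reaction. On the left stands one open-chain molecule, a ketone whose carbonyl carbon carries a trifluoromethyl group on one side and C9 on the other. C9 is an alkene carbon, doubly bonded to the methylene end C6 and tied through three methylene groups to C3. C3 opens a conjugated diene: it is doubly bonded to C2, with the chain and C7 drawn trans across that double bond, C2 is singly bonded to C7, and C7 is doubly bonded to the methylene end C5. On the right stands one bicyclic ketone. The new bonds C5-C6 and C3-C9 close a six-membered ring of C9, C3, C2, C7, C5 and C6. The three methylene groups of the chain, with C3 and C9, make up a five-membered ring, and the two rings share the C3-C9 bond. C5-C7 drops to a single bond, as do C2-C3 and C6-C9, while C7-C2 rises to a double bond. In the product, C9 carries the carbonyl group and no hydrogen, C3 carries one hydrogen, and C5 and C6 are methylene groups of the six-membered ring. Both C3 and C9 are drawn as stereocentres. The comparison is of electronic energies in the gas phase; both levels are run on one set of geometries, from B3LYP-D3(BJ)/def2-SVP; a reaction energy is the difference between the reactant and the product, each at its lowest located minimum. At B3LYP-D3(BJ)/def2-SVP this step's reaction energy is -31.9 kcal/mol; at B3LYP-D3(BJ)/def2-TZVP it is -26.6 kcal/mol: the reaction energy shifts by +5.3 kcal/mol. Within the class, over 360 counted steps, the same change of level shifts the reaction energy by +6.1 kcal/mol in the median, by +5.0 kcal/mol to +7.9 kcal/mol in eight of ten; this step, one of those counted, lies inside that span. For a further step in this class, add 6.1 kcal/mol to its reaction energy at B3LYP-D3(BJ)/def2-SVP to estimate the one at B3LYP-D3(BJ)/def2-TZVP, allowing 1.8 kcal/mol, that span's farthest reach from its median; such a margin covers the move from one level to the other and says nothing of the error left at the second. On this step: -31.9 kcal/mol plus 6.1 kcal/mol gives -25.8 kcal/mol, against -26.6 kcal/mol at B3LYP-D3(BJ)/def2-TZVP; the difference, 0.8 kcal/mol, is inside the margin. With the geometries unchanged, a better level, ωB97M-V/def2-TZVP, gives this step a reaction energy of -36.8 kcal/mol.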